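Study notes, two reactions side by side. Starting structures, in order: `C[C:5](C)=[N:2][CH2:7]C` for the first reaction and `N[C:11](=[O:3])[C:1](O)(O)[C:10](=O)O` for the second reaction.

The first structure is an imine. Carbon C5 carries two methyl groups and a double bond to nitrogen N2, and N2 carries an ethyl group through C7. C7 has a methyl group and two hydrogens, and H7 is one of those two. The drawing holds no oxygen and no ring.

Every carbon of the second structure carries oxygen. Its central carbon C1 has four neighbours: two hydroxyl groups, the carboxylic acid carbon C10 and the amide carbon C11. C11 holds an amino group and the carbonyl oxygen O3. C10 holds its own carbonyl oxygen and a hydroxyl group. This drawing has no ring either.

Now where each one ends up. The imine goes over to `C[C:5](C)=[NH+:2][CH-:7]C`. Hydrogen H7 has moved from carbon to nitrogen: C7-H7 breaks and N2-H7 forms. N2 starts with two neighbours and ends with three. The heavy atoms all keep the heavy-atom neighbours they had. What is new at the end is a pair of formal charges, plus on N2 and minus on C7, with C7 left holding one hydrogen and its methyl group. The two methyl groups on C5 stand as they were. At the transition state three of the four named atoms, N2, C7 and H7, form a ring, and C5 stands outside it.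

The amide with the two hydroxyl groups on C1 goes over to `N[C:11]([O:3][C:10](=O)O)=[C:1](O)O`. The acid carbon C10 has moved from C1 to O3: C1-C10 breaks and C10-O3 forms. C1-C11 rises to a double bond and C11-O3 drops to a single bond. At the end C1 holds its two hydroxyl groups and a double bond to C11, and C11 holds the amino group, O3 and that double bond. C10 now sits on three oxygens: its carbonyl oxygen, its hydroxyl oxygen and O3. The start has two carbonyl groups and the end has one, and a carbon-carbon double bond stands at the end that was absent at the start. At the transition state C1, C10, O3 and C11 form a ring of four atoms.

Reading across the drawings: in each reaction one bond breaks and one bond forms, and the atom that moves leaves a carbon for a heteroatom. The moving atom differs, a hydrogen in the first reaction and a carbon carrying two oxygens in the second reaction. The hop differs too. In the first reaction the hydrogen goes from a carbon to the nitrogen bonded to that carbon; in the second reaction the moving carbon goes to an oxygen two bonds away from the carbon it leaves. The hydrogens sit in different places as well: in the first reaction every one of them starts on carbon, and in the second reaction they are on nitrogen and oxygen and stay there throughout. The first reaction ends with separated formal charges, the second reaction with a neutral structure.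

Side by side, in the first reaction a hydrogen is among the atoms whose bonds form or break, in the second reaction none is; both start from one molecule and end as one; the two are paired because their electronic barriers lie within 5.0 kcal/mol, their heavy atoms within three, they share no molecule and are not of one class.

All barriers here stand at ωB97M-V/def2-TZVP on geometries from B3LYP-D3(BJ)/def2-SVP in the gas phase; each barrier is counted from the minimum at the reactant end of the path. A frequency calculation at B3LYP-D3(BJ)/def2-SVP gives the zero-point and thermal terms; the temperature is 298.15 K.

The barrier of the first reaction, kind by kind, in kcal/mol: 74.9 (electronic energy), 71.4 (with zero-point energy), 71.2 (enthalpy), 71.9 (free energy, harmonic, 1 atm), 71.5 (free energy, low modes after Grimme, 1 M).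

The barrier of the second reaction, kind by kind, in kcal/mol: 74.7 (electronic energy), 72.5 (with zero-point energy), 72.6 (enthalpy), 72.6 (free energy, harmonic, 1 atm), 72.4 (free energy, low modes after Grimme, 1 M).

From 1 atm to 1 M neither free-energy barrier moves: in each reaction one species becomes one saddle point. What is left of the last step once the standard state is set aside, -0.4 in the first reaction and -0.2 kcal/mol in the second, is the low modes' treatment after Grimme.

In electronic energy and in free energy (low modes after Grimme, 1 M) alike the two barriers lie within 1.0 kcal/mol of each other. Zero-point energy changes the first reaction's barrier less the second's by -1.3, the step to enthalpy by -0.3, the step to free energy by +0.7 and the last step by -0.2 kcal/mol: -1.1 kcal/mol in all, from +0.2 kcal/mol in electronic energy to -0.9 kcal/mol in free energy (low modes after Grimme, 1 M); a plus raises the first reaction's barrier against the second's. The largest of the four parts is that of zero-point energy; in 74 of every 100 pairs of this kind (a hydrogen at the changing bonds in one reaction alone; both from one molecule to one) chosen as this one is, computed alike, in which one step leads at all, the same step leads; zero-point energy and the step to free energy pull against each other. Zero-point energy shifts the first reaction's barrier by -3.5 and the second reaction's by -2.2 kcal/mol; the lower of the two steps is the first reaction's.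

In the imine, C7-H7 ties H7 to the ethyl carbon bonded to N2. Counted off the drawings, the first reaction has eleven bonds to hydrogen at its start and the second five. Above 2,500 cm-1 the first reaction has eleven modes in the reactant and ten at the saddle point, the second five and five; in both the first count equals the number of bonds to hydrogen atoms; in the first reaction one bond to hydrogen breaks, C7-H7, and one such mode is missing at the saddle point; in the second reaction none breaks and none is missing.

The first reaction's zero-point step has -4.6 from the modes above 2,500 cm-1 and +1.1 kcal/mol from all other modes together, the second's +0.6 and -2.8 kcal/mol: the part of the modes above 2,500 cm-1 is the lower in the first reaction.

The zero-point step is the lower where a hydrogen is among the atoms whose bonds form or break, as in 79 of 100 pairs of this kind; here every pair of the kind is counted, whichever step leads, and only the two zero-point steps are compared.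

Stretches of bonds to hydrogen make up the modes above 2,500 cm-1; the first reaction's saddle point has one such stretch fewer than the reactant, that of the bond to hydrogen that breaks, and that stretch's zero-point energy comes off the barrier; the modes above 2,500 cm-1 put 5.2 kcal/mol between the two zero-point steps, and all other modes together close 3.9 kcal/mol of that gap again.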